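`C[C:2](=[CH:6]\N)/[C:1](N)=[CH:3]\O`

Notes to self, ring closure of the substituted butadiene. The ring in which everything happens has four atoms: C3, C1, C2 and C6, and at the saddle point these reacting atoms form a ring of four atoms. Starting structure with labels: `C[C:2](=[CH:6]\N)/[C:1](N)=[CH:3]\O`. Reading it off: C1 and C2 are joined by a single bond in the middle of the chain. C1 carries an amino group and is double-bonded to C3, which carries the hydroxyl group. C2 carries the methyl group and is double-bonded to C6, which carries the other amino group. C3 and C6 are the two chain ends.

Product with labels: `C[C:2]1=[C:1](N)[CH:3](O)[CH:6]1N`. Comparing the two drawings gives four changes. C3-C6 forms, and that is the new bond closing the chain ends. C1-C3 drops to a single bond. C2-C6 drops to a single bond. C1-C2 rises to a double bond. All substituents stay on the carbon where they started, and nothing is broken outright. Two double bonds go in, one double bond and one new single bond come out.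

What I want to pin down for later: how high is the barrier for this closure, where does the product end sit against the reactant end, and how much do both numbers move when the level of theory is changed?

Bookkeeping point: the saddle point and the two minima were optimised at B3LYP-D3(BJ)/def2-SVP, and every other level below is a single point on those structures. The convention for these notes: unless something else is named, an energy here is an electronic energy at B3LYP-D3(BJ)/def2-SVP in the gas phase, and a barrier is counted from the minimum at the reactant end of the path.

Starting with the geometry's own level, the calculation gives a barrier of 35.8 kcal/mol in electronic energy above the minimum at the reactant end of the path at B3LYP-D3(BJ)/def2-SVP in the gas phase. The two ends of the path are separated by a 3.0 kcal/mol reaction energy in electronic energy between the minima at the two ends of the path at B3LYP-D3(BJ)/def2-SVP in the gas phase.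

Next, the same method with the dispersion term taken off. The calculation gives a barrier of 36.0 kcal/mol in electronic energy above the minimum at the reactant end of the path at B3LYP/def2-SVP//B3LYP-D3(BJ)/def2-SVP in the gas phase. For the comparison, at B3LYP-D3(BJ)/def2-SVP, in electronic energy, the D3(BJ) dispersion term moves the barrier, counted from the minimum at the reactant end of the path, by 0.2 kcal/mol, which counts as about the same. The reaction energy comes out as a 2.3 kcal/mol reaction energy in electronic energy between the minima at the two ends of the path at B3LYP/def2-SVP//B3LYP-D3(BJ)/def2-SVP in the gas phase.

Two levels remain. For the climb the calculation gives a barrier of 38.7 kcal/mol in electronic energy above the minimum at the reactant end of the path at M06-2X/def2-TZVP//B3LYP-D3(BJ)/def2-SVP in the gas phase. Against the starting level, going from B3LYP-D3(BJ)/def2-SVP to M06-2X/def2-TZVP//B3LYP-D3(BJ)/def2-SVP, in electronic energy in the gas phase, raises the barrier, counted from the minimum at the reactant end of the path, by 2.9 kcal/mol. Between the ends it finds a 2.3 kcal/mol reaction energy in electronic energy between the minima at the two ends of the path at M06-2X/def2-TZVP//B3LYP-D3(BJ)/def2-SVP in the gas phase.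

The remaining level is taken the same way. The calculation gives a barrier of 37.8 kcal/mol in electronic energy above the minimum at the reactant end of the path at ωB97M-V/def2-TZVP//B3LYP-D3(BJ)/def2-SVP in the gas phase. Against the starting level, going from B3LYP-D3(BJ)/def2-SVP to ωB97M-V/def2-TZVP//B3LYP-D3(BJ)/def2-SVP, in electronic energy in the gas phase, raises the barrier, counted from the minimum at the reactant end of the path, by 2.0 kcal/mol. For the two ends of the path the calculation gives a 0.1 kcal/mol reaction energy in electronic energy between the minima at the two ends of the path at ωB97M-V/def2-TZVP//B3LYP-D3(BJ)/def2-SVP in the gas phase.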